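`[Rh+2:5]<-1<-2<-3<-4(<-[cH]5[cH]1[cH]2[cH]4[cH-]53)([O:2]C(C(C)(C)C)=[O:6])<-[n:3]1c([NH:7]c2ccccc2)nccc1-c1ccs[cH:4]1`

Start with what stays put on both sides of the step: the cyclopentadienyl ring and N3 of the pyrimidine remain on Rh5, and the anilino group with its H7 remains on the pyrimidine. Now look at the whole of it.

`[Rh+2:5]<-1<-2<-3<-4(<-[cH]5[cH]1[cH]2[cH]4[cH-]53)([O:2]C(C(C)(C)C)=[O:6])<-[n:3]1c([NH:7]c2ccccc2)nccc1-c1ccs[cH:4]1>>[Rh+2:5]1<-2<-3<-4<-5(<-[n:3]6c(ccnc6[NH:7]c6ccccc6)-c6[c:4]1scc6)(<-[O:2]=C(C(C)(C)C)[OH:6])<-[cH]1[cH]2[cH]5[cH-]4[cH]31`

The drawing shows a metalation of an aromatic carbon by rhodium, with the proton passed to a bound carboxylate. Arrows mark atoms through which ligands lend electrons to the metal, and neighbouring carbons with arrows are held side-on as one unit. Both geometries and energies were produced by a neural network potential named OrbMol v2. What sits on the metal? At the start Rh5 holds cyclopentadienyl and pivalate. Pivalate reaches Rh5 through O2, and N3 completes the set. Though it is not drawn, at the start C4 is in contact with Rh5. The start is the form with one arm of the carboxylate free, and the cost of getting there from the chelate is not counted. The whole is a singly charged cation, treated without a counterion. And what changes? By the drawing, Rh5-C4 and H4-O6 form, and C4-H4 breaks.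

A forecaster then reasoned from the structures, the kind of step and a remark on the starting form, with no number in hand. It judged rhodium a cationic, electron-poor centre whose small, unsubstituted ring donated less than a permethylated one, so the metal would pull hard on C4. With C4 already touching Rh5, it took most of the cost of approach as paid, leaving the move of H4 across to O6. The acidic thiophene position beside sulfur and the strong internal base of pivalate pointed to a low barrier, though a hydrogen bond from H7 to the carboxylate at the start might raise it slightly. For the overall energy it weighed an unstrained metallacycle and a strong bond from rhodium to thienyl against the anionic carboxylate turning into a neutral acid, which still held on through its carbonyl, and it settled on a modestly downhill step. It pictured the saddle point as a proton transfer with the metal-carbon bond nearly formed, the C4-H4 bond clearly stretched and H4 about midway to O6.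

OrbMol v2 imitates ωB97M-V/def2-TZVPD, and a small network trained at that level on like steps corrected its electronic energies. The electronic energies hold no zero-point energy, and a hydrogen moves in this step. The measure is gas-phase electronic energy, from the starting form. The calculation yields a saddle point 5.3 kcal/mol above the start. One initial conformer lies behind the barrier. For the barrier the guess was 9.0 kcal/mol, 3.7 kcal/mol too high. The second minimum sits 12.3 kcal/mol below the first. On the end minus the start the forecaster offered -5.0 kcal/mol, which is 7.3 kcal/mol too high. The profile also holds a barrier that comes to 17.6 kcal/mol for the way back.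

And the geometry? Rh5-C4 runs from 2.40 Å at the start to 2.19 Å in the transition structure and to 2.01 Å at the end. The forecast of 2.16 Å for Rh5-C4 at the saddle proved 0.03 Å too short. C4-H4 is 1.08 Å at the start and 1.25 Å in the transition state. The guess of 1.34 Å for C4-H4 at the transition state proved 0.09 Å too long. Where does H4 go? H4-O6 moves from 1.39 Å in the transition structure to 0.98 Å at the end. The angle C4-H4-O6 measures 174° at the transition state. What of H7? The distance H7···O2 passes from 2.0 Å at the start to 2.1 Å in the transition state and to 2.5 Å at the end. And the other contacts on the metal? At the saddle point Rh5-O2 comes to 2.07 Å; it is 2.04 Å at the start and 2.14 Å at the end. At the start Rh5-N3 is 2.09 Å, at the transition state 2.10 Å, at the end 2.11 Å. At the saddle point the angle N3-Rh5-C4 is 77°, at the end 78°. At the saddle point the angle O2-Rh5-C4 comes to 98°.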